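`COc1cccc([N+:6](=[CH2:3])[CH-:8]/[CH:5]=[CH:1]\[CH3:7])c1`

Nitrogen N6 is the centre of the reactant as drawn. It bears a formal positive charge and three groups: a phenyl ring with a methoxy group meta to the nitrogen, the methylene carbon C3, joined to N6 by a double bond, and C8, which bears a formal negative charge. From C8 a chain of carbons leads on through C5 and C1, which share a double bond, to the methyl carbon C7, and H7 is one of the three hydrogens of that methyl group. The atoms C7, C1, C5, C8, N6 and C3 make a line of six, counted along the bonds, with the methyl carbon at one end and the methylene carbon at the other. The step as drawn is `COc1cccc([N+:6](=[CH2:3])[CH-:8]/[CH:5]=[CH:1]\[CH3:7])c1>>COc1cccc([N:6]([CH3:3])/[CH:8]=[CH:5]\[CH:1]=[CH2:7])c1`.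

On the right-hand side the former H7 sits on C3, now the carbon of a methyl group on N6, and the formal charges on N6 and C8 are gone. H7-C3 forms and H7-C7 breaks. C7-C1 rises to a double bond, C5-C8 rises to a double bond, C1-C5 drops to a single bond and N6-C3 drops to a single bond. The ring and its methoxy group are drawn alike on both sides. The step drawn here, read from left to right, is a [1,6] shift of hydrogen from a methyl group, cis to the dipole on the far carbon of the vinyl group, to the methylene end of a vinyl azomethine ylide, giving an N-methyl-1-aminodiene.

Unless the sentence names something else, read every energy as electronic energy at B3LYP-D3(BJ)/def2-SVP in the gas phase and every barrier as measured from the minimum at the reactant end of the path. Bond orders are Wiberg bond orders in the IAO basis. The atom to follow is H7, with its distances to C7 and C3. In the calculation, at 2% of the stretch of the path in which the bonds change, the electronic energy at B3LYP-D3(BJ)/def2-SVP in the gas phase is 0.8 kcal/mol above the minimum at the reactant end of the path, with H7-C3 at 1.92 Å (bond order 0.11), H7-C7 at 1.13 Å (0.84).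

Where does the transition state lie? 32% of the stretch of the path in which the bonds change lies before the transition state. How high does it stand? The climb comes out as a barrier that comes to 2.6 kcal/mol above the minimum at the reactant end of the path, in electronic energy at B3LYP-D3(BJ)/def2-SVP in the gas phase. Beside it stands a barrier that comes to 5.0 kcal/mol above the minimum at the reactant end of the path, in electronic energy at ωB97M-V/def2-TZVP//B3LYP-D3(BJ)/def2-SVP in the gas phase. How far have the bond changes come at that saddle point? Judged by how far the bond changes have come at the transition state, 29% on average (under 40% early, over 60% late), the transition state is early; the per cent of the stretch says where it lies on the way, which is another measure. The path runs in one stage.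

Attention then returns to H7 and its distances to C3 and C7. At 75% of the stretch of the path in which the bonds change, the electronic energy at B3LYP-D3(BJ)/def2-SVP in the gas phase is 16.8 kcal/mol below the minimum at the reactant end of the path, with H7-C3 at 1.11 Å (bond order 0.86), H7-C7 at 1.82 Å (0.08). At 75% of that stretch the path is not yet at its end: the energy there lies 8.7 kcal/mol above the minimum at the product end of the path. The step comes with a -25.5 kcal/mol reaction energy between the minima at the two ends of the path, in electronic energy at B3LYP-D3(BJ)/def2-SVP in the gas phase.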